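Given `Clc1c[n:3][c:9]([N:5]=[N+:1]=[N-:2])cn1>>Clc1c[n:3]2[n:2][n:1][n:5][c:9]2cn1`, which bonds have to be made and broken, and what sits at the reacting atoms on each side?

The step drawn here, read from left to right, is an azide-tetrazole ring closure.

One bond has to form, N3-N2, and no bond breaks in the drawing. This new bond joins the ring nitrogen N3 to N2, the end atom of the azide chain. C9-N5 is drawn single in the reactant and gains double-bond character in the product. N1-N2 and N5-N1 are drawn double in the reactant and stand as ring bonds in the product, with N5-N1 dropping to a single bond in the Kekulé form.

The reactant is a pyrazine: a six-membered ring of four carbons and two nitrogens, with N3 as one of the nitrogens. The ring carbon C9 is bonded to N3 and bears the azide group through N5. The chain runs from N5 through N1 to N2, with a formal positive charge on N1 and a formal negative charge on N2. A chlorine sits on the ring carbon bonded to the other ring nitrogen.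

The product has two fused rings. The six-membered ring shares N3 and C9 with a five-membered ring of four nitrogens and one carbon, in the sequence N3, N2, N1, N5, C9. N3 now has three ring bonds, to two carbons and to N2. The product is drawn with no formal charges.

A reaction energy is the difference between the reactant and the product, each at its lowest located minimum; the comparison is of electronic energies in the gas phase; the two levels differ in how the energy is computed, not in the structures: the geometries are those of B3LYP-D3(BJ)/def2-SVP.

This step's reaction energy is 1.9 kcal/mol at M06-2X/def2-TZVP and -0.6 kcal/mol at ωB97M-V/def2-TZVP; the shift is -2.5 kcal/mol; the reaction energy's sign turns between the two levels.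

For this class (401 counted steps), the shift has its median at -2.4 kcal/mol; -2.9 kcal/mol to -2.2 kcal/mol holds eight of ten; this step, one of those counted, lies inside that span.

Given a further step of the class, the class's rule gives that step's reaction energy at ωB97M-V/def2-TZVP as the one at M06-2X/def2-TZVP less 2.4 kcal/mol, with a margin of 0.5 kcal/mol, as far as that span reaches from the median; the margin tells how well the one level can stand in for the other in this class, not how accurate either is.

This step by the rule: 1.9 kcal/mol less 2.4 kcal/mol comes to -0.5 kcal/mol; at ωB97M-V/def2-TZVP the calculation gives -0.6 kcal/mol, a gap of 0.1 kcal/mol, inside the margin.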